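`COC(=O)C[C:1]1=[C:3](C)[CH2:9]S[CH2:6]1>>COC(=O)C[c:1]1[c:3](C)[cH:9]s[cH:6]1.[H][H]`

`COC(=O)O[C:1]1=[C:3](C)[CH2:9]S[CH2:6]1>>COC(=O)O[c:1]1[c:3](C)[cH:9]s[cH:6]1.[H][H]`

Taken from left to right as drawn, each of the two reactions is a loss of dihydrogen from a five-membered ring (a 1,4-elimination across the ring).

The (methoxycarbonyl)methyl member and the methoxycarbonyloxy member start from the same kind of ring: five members, four carbons and one sulfur, with a methyl group on C3 and a double bond between C1 and C3. C9 and C6 are the two ring carbons bonded to the sulfur, and each carries two hydrogens, among them H9 on C9 and H6 on C6. In each member, the left-hand side is this one molecule. The right-hand side holds two molecules: a thiophene ring with the same two groups on it, and dihydrogen.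

The right-hand side has a new H9-H6 bond, and H9-C9 and C6-H6 are gone. Drawn with alternating bonds, the thiophene ring shows C3-C1 as a single bond, and C9-C3 and C1-C6 as double bonds.

The one group that is changed stands on C1, on both sides of each reaction. In the (methoxycarbonyl)methyl member, a methylene carbon joins C1 to the methoxycarbonyl unit; in the methoxycarbonyloxy member, an oxygen takes that place. C1 is itself an atom whose ring bonds change. It is next to C6, which gives up H6, and C3 stands between it and C9, which gives up H9.

What is compared throughout is the electronic reaction energy in the gas phase; both reaction energies are defined alike: the difference between the separate, relaxed molecules of the two sides, with the left-hand side subtracted; lower means further towards the negative; at 1.0 kcal/mol or less apart, two reaction energies are too close to call; at neither level is a structure relaxed again: reactants and products stand as optimised at B3LYP-D3(BJ)/def2-SVP.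

The (methoxycarbonyl)methyl member has a reaction energy of 14.6 kcal/mol at B3LYP/def2-SVP, the methoxycarbonyloxy member one of 15.7 kcal/mol: a difference of 1.1 kcal/mol, and the (methoxycarbonyl)methyl member lies lower.

At B3LYP-D3(BJ)/def2-SVP the reaction energy of the (methoxycarbonyl)methyl member is 16.3 kcal/mol and that of the methoxycarbonyloxy member 17.3 kcal/mol; neither is named as the lower, since 1.0 kcal/mol is too close to call.

The methoxycarbonyloxy member's reaction energy less the (methoxycarbonyl)methyl member's equals the energy of an exchange on paper, in which the methoxycarbonyloxy member's reaction runs forwards and the (methoxycarbonyl)methyl member's backwards.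

The shifts from B3LYP/def2-SVP to B3LYP-D3(BJ)/def2-SVP are +1.7 kcal/mol (the (methoxycarbonyl)methyl member) and +1.6 kcal/mol (the methoxycarbonyloxy member): the difference goes from +1.1 kcal/mol to +1.0 kcal/mol, a change of 0.1 kcal/mol.

The count for this class covers 247 pairs built from 215 reactions: 0.1 kcal/mol is the median size of a difference's change, 1.6 kcal/mol that of a reaction energy's shift; in eight pairs out of ten the change is 0.2 kcal/mol or less; a lower member is named at B3LYP/def2-SVP in 101 pairs; at B3LYP-D3(BJ)/def2-SVP that member stays lower in 92, gives way in none, and the call is too close in 9; the pairs counted for the class include this pair.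

In the case of one more pair from this class, the difference at B3LYP-D3(BJ)/def2-SVP can be put equal to the one at B3LYP/def2-SVP, a rule that is off by 0.2 kcal/mol or less eight times out of ten; the lower member stays the lower in 92 of 101 pairs that can be ranked; a difference changes by 0.1 kcal/mol in the median, a reaction energy on its own shifts by 1.6 kcal/mol: at least twice as much; agreement between the two settings is counted; the accuracy of either level is a separate matter.

Carried over unchanged, this pair's difference would be off by 0.1 kcal/mol, within the 0.2 kcal/mol allowed; and a ranking is possible at B3LYP/def2-SVP (the (methoxycarbonyl)methyl member lower) but not at B3LYP-D3(BJ)/def2-SVP.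

How often such an estimate holds was counted on some computed cases of the class; for further cases it may hold less often.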